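On seeing `C=[C:1]1[C:6](=O)[NH:2][CH2:4]1`, the forecaster thought of a thermal splitting of the ring into two pieces. The drawn structure is a ring of four atoms, C1, C6, N2 and C4, with an exocyclic methylene group on C1 and a carbonyl oxygen on C6. The products are `C=[C:1]=[CH2:4]` and `[NH:2]=[C:6]=O`. Two ring bonds go: C6-C1 breaks and C4-N2 breaks. No new bond appears in the drawn products, and the two ring bonds that stay, C4-C1 and N2-C6, are drawn as double bonds in the fragments.

The forecaster reasoned that two sigma bonds would have to be stretched in a single event, and that an evenly balanced passage through four centres would be electronically unfavourable. It reasoned that the nitrogen lone pair is already shared with the carbonyl group, so that the amide part could pass smoothly into its cumulated product as the bond from nitrogen to the ring methylene lengthens. The bond between the carbonyl carbon and the alkene carbon was expected to be the reluctant one. The forecaster argued that the exocyclic methylene conjugates with the carbonyl group in the reactant and stabilises the intact ring. It thought that turning this conjugated unit into the orthogonal pi system of the allene would cost extra. At the saddle point the bond to nitrogen should therefore be the more stretched of the two. For the barrier, the forecaster reasoned that both fragments would have to be close to complete before the ring gives anything back, and that the conjugative stabilisation of the reactant would add to the cost. With one bond advanced and the other only partly gone, the transition state was expected to sit midway along the path.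

The geometry comes first. The optimised ring starts with C6-C1 at 1.52 Å at the reactant end of the path and C4-N2 at 1.47 Å. The reacting atoms form a ring of four atoms at the saddle point, and the path runs in one stage. There the carbon-carbon bond of the ring is found with C6-C1 at 1.87 Å at the transition state. The forecast of 1.95 Å for C6-C1 came out 0.08 Å too long, which counts as a hit. The bond from the ring methylene to nitrogen appears with C4-N2 at 2.30 Å. For this second distance, the forecast of 2.20 Å for C4-N2 came out 0.10 Å too short, which counts as a hit.

The height of the saddle point is the next question, and a convention is needed for it: unless something else is named, an energy here is an electronic energy at ωB97M-V/def2-TZVP on geometries from B3LYP-D3(BJ)/def2-SVP in the gas phase, and a barrier is counted from the minimum at the reactant end of the path. Two other functionals serve as a check on the same geometries. One yields a barrier of 62.0 kcal/mol in electronic energy above the minimum at the reactant end of the path at B3LYP-D3(BJ)/def2-SVP in the gas phase. The other yields a barrier of 64.2 kcal/mol in electronic energy above the minimum at the reactant end of the path at M06-2X/def2-TZVP//B3LYP-D3(BJ)/def2-SVP in the gas phase. The reference treatment arrives at a barrier of 64.6 kcal/mol in electronic energy above the minimum at the reactant end of the path at ωB97M-V/def2-TZVP//B3LYP-D3(BJ)/def2-SVP in the gas phase. The blind forecast of 53.0 kcal/mol for the barrier in electronic energy above the minimum at the reactant end of the path at ωB97M-V/def2-TZVP//B3LYP-D3(BJ)/def2-SVP in the gas phase came out 11.6 kcal/mol too low. The splitting itself carries a 17.5 kcal/mol reaction energy in electronic energy between the minima at the two ends of the path at ωB97M-V/def2-TZVP//B3LYP-D3(BJ)/def2-SVP in the gas phase.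

What remains is how far the bonds have come at the saddle point. As to the measures used, the bond orders are of Wiberg's kind, in the IAO basis and the charges are IAO charges, at B3LYP-D3(BJ)/def2-SVP. The two breaking bonds are left with a C6-C1 bond order of 0.44 at the transition state and a C4-N2 bond order of 0.19. The two retained ring bonds show a C4-C1 bond order of 1.43 and an N2-C6 bond order of 1.60. Expressed as progress, C6-C1 stands at 53% of its change in bond order, while C4-N2 stands at 81% of its change in bond order. On average the two breaking bonds stand at 67% of their change in bond order. On the place of the saddle point along the path, the blind forecast that the transition state would be central does not hold: the transition state is late.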